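The drawing in front of me is `C[C:7][O:9]C.COC[SiH3:8]>>COC[SiH2:8][C@@H:7](C)[O:9]C`. The forecaster thought at once of the divalent carbon C7. C7 carries a methyl group and the oxygen O9, and O9 carries a methyl group of its own. The forecaster reasoned that the lone pair of O9 would donate into the empty orbital on C7. It reasoned that this would leave a stabilized carbene of lowered reactivity.

The step drawn here, read from left to right, is an insertion of a singlet carbene into the Si-H bond of a hydrosilane.

Partner A is `C[C:7][O:9]C`, which bears C7 and O9, and partner B is `COC[SiH3:8]`, which bears H8 and Si8. Partner B has three hydrogens on Si8, and H8 is one of them. Si8 also bears a methoxymethyl group. Partner A has no hydrogen on C7, and the product has H8 there. From the drawing, C7-Si8 forms, C7-H8 forms and Si8-H8 breaks. I commit to that list of changes and go on.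

The forecaster reasoned that the silicon-hydrogen bond of partner B would be long and soft. It reasoned that H8 should carry hydride character and make an easy target. The forecaster judged that the methoxy group should still lower the reactivity of the carbene, so a real barrier should remain. The forecaster guessed one figure for the climb from the complex of the two partners.

The forecaster argued that two strong bonds would replace one weak one. It inferred that the step should release a great deal of energy, so the transition state should be early. The forecaster pictured Si8-H8 stretched moderately beyond its normal length. It pictured C7-H8 still clearly longer than a normal bond. The forecaster guessed a length for each of these two bonds. To the forecaster, H8 would sit roughly midway, and the whole geometry should still look like the separated partners.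

Now I take the calculation one item at a time. What kind of path do I have? The path has a single stage, and the saddle point carries a single imaginary frequency of 199i cm-1.

How high is the climb? The level is ωB97M-V/def2-TZVP//B3LYP-D3(BJ)/def2-SVP in the gas phase and the energies are given in electronic energy, unless something else is named; a barrier is counted from the complex of the two partners. The barrier in electronic energy above the complex of the two partners in the gas phase, always with the saddle point and the minima on both sides as optimised at B3LYP-D3(BJ)/def2-SVP, comes to 4.0 kcal/mol at B3LYP-D3(BJ)/def2-SVP, 5.4 kcal/mol at B3LYP/6-31G(d), 4.4 kcal/mol at B3LYP-D3(BJ)/def2-TZVP, 6.7 kcal/mol at M06-2X/6-311+G(d,p) and 5.5 kcal/mol at ωB97M-V/def2-TZVP. The blind forecast of 8.0 kcal/mol for the barrier in electronic energy above the complex of the two partners at ωB97M-V/def2-TZVP//B3LYP-D3(BJ)/def2-SVP in the gas phase came out 2.5 kcal/mol too high. At the far end of the path I note a reaction energy of -58.0 kcal/mol in electronic energy between the minima at the two ends of the path at ωB97M-V/def2-TZVP//B3LYP-D3(BJ)/def2-SVP in the gas phase.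

Now the geometry, starting with the hydrogen in transit. In the saddle-point structure I find C7-H8 measuring 1.93 Å at the transition state. The forecast of 1.50 Å for C7-H8 came out 0.43 Å too short. On the silicon side I take Si8-H8 measuring 1.49 Å at the reactant end of the path and set beside it Si8-H8 measuring 1.56 Å at the transition state. The forecast of 1.65 Å for Si8-H8 came out 0.09 Å too long, which counts as a hit. The new carbon-silicon bond shows C7-Si8 measuring 2.12 Å, and I note C7-Si8 measuring 1.92 Å at the product end of the path. Of the stretching of the three forming and breaking bonds in the imaginary mode, C7-H8 makes up 72%.

What does bending the partners cost? The electronic distortion energy of partner B at B3LYP-D3(BJ)/def2-SVP in the gas phase, 11.9 kcal/mol, is larger than that of partner A, 2.0 kcal/mol. Against that cost I set an electronic interaction energy of -17.2 kcal/mol between the two distorted partners at the transition state at B3LYP-D3(BJ)/def2-SVP in the gas phase. I check the frontier orbitals as well. The gap from the HOMO of partner A to the LUMO of partner B at B3LYP-D3(BJ)/def2-SVP, 6.4 eV, and the gap from the HOMO of partner B to the LUMO of partner A at B3LYP-D3(BJ)/def2-SVP, 6.4 eV, are about the same.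

Charge and bond order are the last tools I need. By bond order is meant the Wiberg bond order in the IAO basis, by charge the IAO charge, at B3LYP-D3(BJ)/def2-SVP. Partner A has given up 0.09 e of charge at the transition state, and partner B has taken up 0.09 e of charge at the transition state. At the saddle point I read C7-Si8 with a bond order of 0.51 at the transition state, C7-H8 with a bond order of 0.23 and Si8-H8 with a bond order of 0.68.

How far has each bond come? C7-Si8 stands at 55% of its change in bond order, and C7-H8 stands at 24% of its change in bond order. Si8-H8 stands at 29% of its change in bond order, and on average the three forming and breaking bonds stand at 36% of their change in bond order. The blind forecast that the transition state would be early holds: this is an early transition state.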